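Here is the step, and as you read it, keep your eye on the groups at the reacting atoms: `CC(=O)[C:4]#[N+:3][S-:2].c1coc([CH:1]=[O:5])n1>>CC(=O)[C:4]1=[N:3][S:2][C@H:1](c2ncco2)[O:5]1`.

As drawn, from left to right, this step is a 1,3-dipolar cycloaddition of a nitrile sulfide to a carbonyl group.

What stands on the left? The first molecule is `CC(=O)[C:4]#[N+:3][S-:2]`, a chain of sulfur S2, nitrogen N3 and carbon C4, with a formal plus charge on N3 and a formal minus charge on S2. An acetyl group sits on C4. The second molecule is `[O:5]=[CH:1]c1ncco1`, an aldehyde: its carbonyl carbon C1 carries a hydrogen and an oxazole ring, bonded through the ring carbon between that ring's oxygen and nitrogen, and O5 is the carbonyl oxygen.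

And on the right? The product, `CC(=O)[C:4]1=[N:3][S:2][C@H:1](c2ncco2)[O:5]1`, is one molecule with a new ring of five atoms. Which bonds are new? C4-O5 forms, and S2-C1 forms. Which are gone? None breaks outright as drawn. The C4-N3 triple bond of the left side stands as a double bond on the right, and O5-C1 drops to a single bond. The formal charges on N3 and S2 are gone. What do you find at C1 now? A hydrogen, the oxazole ring, S2 and O5: four different partners, and the drawing gives this carbon a defined configuration.

All energies are electronic energies in the gas phase; by reaction energy is meant the difference between the separate, relaxed molecules of the two sides; both levels are run on one set of geometries, from B3LYP-D3(BJ)/def2-SVP.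

At B3LYP-D3(BJ)/def2-SVP this step's reaction energy is -32.8 kcal/mol; at ωB97M-V/def2-TZVP it is -42.8 kcal/mol: the reaction energy shifts by -10.0 kcal/mol.

Among the 63 steps counted for this class, the median shift is -8.3 kcal/mol and eight of ten fall between -10.0 kcal/mol and -6.9 kcal/mol; this step, one of those counted, lies at the lower end of that span.

For a further step of this class, the class's rule gives its reaction energy at ωB97M-V/def2-TZVP as the one at B3LYP-D3(BJ)/def2-SVP less 8.3 kcal/mol, with a margin of 1.7 kcal/mol, that span's farthest reach from its median; the margin tells how well the one level can stand in for the other in this class, not how accurate either is.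

On this step: -32.8 kcal/mol less 8.3 kcal/mol gives -41.1 kcal/mol, where ωB97M-V/def2-TZVP gives -42.8 kcal/mol, 1.7 kcal/mol away, inside the margin.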